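`O=c1o[cH:9][cH:5][c:6](C(F)(F)F)[cH:2]1.CO[C:8]#[C:3]C`

Which bonds have to be made and which broken among C2, C9, C8 and C3? Read them off the reaction: `O=c1o[cH:9][cH:5][c:6](C(F)(F)F)[cH:2]1.CO[C:8]#[C:3]C>>CO[C:8]1=[C:3](C)[C@@H:9]2OC(=O)[C@H:2]1[C:6](C(F)(F)F)=[CH:5]2`. The step drawn here, read from left to right, is a Diels-Alder reaction of a 2-pyrone with an alkyne.

Start with the two molecules. `O=c1[cH:2][c:6](C(F)(F)F)[cH:5][cH:9]o1` is a six-membered ring of five carbons and one oxygen. Going round it from the ring oxygen, you meet C9, C5, C6, C2 and then the carbonyl carbon, which closes the ring back to that oxygen. C9, C5 and C2 each carry a hydrogen, and C6 carries the trifluoromethyl group. The partner, `C[C:3]#[C:8]OC`, has different ends: C8 bears a methoxy group and C3 bears a methyl group.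

What has to be made? C2-C8 forms, joining the ring carbon next to the carbonyl carbon to the alkyne carbon with the methoxy group. C9-C3 forms, joining the ring carbon next to the ring oxygen to the alkyne carbon with the methyl group. And what has to be broken? Nothing is cut outright: the other four bonds change their order. C6-C5 rises to a double bond. C2-C6 and C5-C9 each drop to a single bond. C8-C3, a triple bond in the alkyne, drops to a double bond.

What is new in the product, `CO[C:8]1=[C:3](C)[C@H:9]2[CH:5]=[C:6](C(F)(F)F)[C@@H:2]1C(=O)O2`? It has a six-membered carbon ring of C2, C8, C3, C9, C5 and C6, and the carbonyl carbon and the ring oxygen now form a two-atom lactone bridge between C2 and C9. C2 and C9 each bear one hydrogen, and C8 and C3 hold their methoxy and methyl groups on a double bond.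

Barriers from the separated molecules, in electronic energy, in the gas phase, on geometries optimised at B3LYP-D3(BJ)/def2-SVP. 17.9 kcal/mol at B3LYP-D3(BJ)/def2-SVP, 21.1 kcal/mol at B3LYP-D3(BJ)/def2-TZVP: this step's barrier moves by +3.2 kcal/mol between the two. In its class, 163 steps computed alike, the same change comes to +3.7 kcal/mol in the median and to between +2.9 kcal/mol and +4.6 kcal/mol in eight of ten: this step lies inside that span. A next step of this class computed alike: its barrier at B3LYP-D3(BJ)/def2-SVP plus the class's median, give or take 0.9 kcal/mol, is what to expect at B3LYP-D3(BJ)/def2-TZVP: it held in eight of ten or more of these steps. For this step the sum is 21.6 kcal/mol and the barrier at B3LYP-D3(BJ)/def2-TZVP 21.1 kcal/mol: 0.5 kcal/mol apart, within the allowance; taken as it is, the barrier at B3LYP-D3(BJ)/def2-SVP misses that at B3LYP-D3(BJ)/def2-TZVP by 3.2 kcal/mol; this step is one of the 163 steps counted.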